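In `CC(=O)[C:8]([C:4](C)=[O:7])=[C:5]=[O:10].CO[C:3]#[CH:1]>>CO[c:3]1[o:7][c:4](C)[c:8](C(C)=O)[c:5](=[O:10])[cH:1]1`, C8 of the ketene on the left carries two acetyl groups and is double-bonded to the ketene carbon C5, which holds O10. O7 is the carbonyl oxygen of one of those acetyl groups, whose carbon C4 also bears a methyl group. The alkyne partner has a methoxy group on C3 and a hydrogen on the terminal carbon C1. The step drawn here, read from left to right, is a [4+2] cycloaddition of an alpha-oxoketene with an alkyne to a 4H-pyran-4-one. The product `CO[c:3]1[cH:1][c:5](=[O:10])[c:8](C(C)=O)[c:4](C)[o:7]1` is one molecule with a six-membered ring made of O7, C3, C1, C5, C8 and C4. Two bonds form: O7-C3 joins the acetyl oxygen to the methoxy-bearing alkyne carbon, and C5-C1 joins the ketene carbon to the terminal alkyne carbon. No link between two atoms is lost. O7-C4 drops to a single bond, and O7 is now the ring oxygen. C4-C8 rises to a double bond, and C8-C5 drops to a single bond. C3-C1, a triple bond on the left, stands as a ring double bond on the right. C5, with two double bonds on the left, is a ring carbonyl carbon on the right, bound to C8, C1 and O10. The acetyl group that takes no part in the new bonds stands on C8 in the ring. The energies are electronic, in the gas phase; one set of geometries, optimised at B3LYP-D3(BJ)/def2-SVP, serves both levels; each reaction energy is taken between the separate, relaxed molecules of the two sides. This step's reaction energy is -74.4 kcal/mol at B3LYP-D3(BJ)/def2-SVP and -65.6 kcal/mol at B3LYP-D3(BJ)/def2-TZVP; the shift is +8.8 kcal/mol. In this class, with 277 steps counted, the shift has its median at +7.7 kcal/mol; +7.0 kcal/mol to +8.8 kcal/mol holds eight of ten; this step, one of those counted, lies at the upper end of that span. On a further step of the class, add 7.7 kcal/mol to its reaction energy at B3LYP-D3(BJ)/def2-SVP to estimate the one at B3LYP-D3(BJ)/def2-TZVP, give or take 1.1 kcal/mol (how far the span above reaches from its median); such a margin covers the move from one level to the other and says nothing of the error left at the second. For this step the rule yields -74.4 kcal/mol plus 7.7 kcal/mol, that is -66.7 kcal/mol; the calculation at B3LYP-D3(BJ)/def2-TZVP has -65.6 kcal/mol; 1.1 kcal/mol apart, inside the margin.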